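This case starts from what a forecaster had in hand: the structures, the bonds that change, the level, the medium and the question asked. It had no number from the calculation. The step in view is `C[N+:5](=[CH2:3])[N-:2]C(=O)C(F)(F)F.Fc1cc(F)cc([C:9]#[CH:1])c1>>C[N:5]1[CH2:3][C:9](c2cc(F)cc(F)c2)=[CH:1][N:2]1C(=O)C(F)(F)F`. As drawn, from left to right, this step is a 1,3-dipolar cycloaddition of an azomethine imine to an alkyne. Partner A is `[CH2:3]=[N+:5](C)[N-:2]C(=O)C(F)(F)F`, which bears N2, C3 and N5, and partner B is `[CH:1]#[C:9]c1cc(F)cc(F)c1`, which bears C1 and C9.

In partner A the methylene carbon C3 is doubly bonded to N5, which carries the formal positive charge and a methyl group. N2, next to N5, carries the formal negative charge and the trifluoroacetyl group. In partner B the triple bond joins C1, the terminal carbon with its hydrogen, to C9, which bears the difluorophenyl ring. Two bonds form in the drawing, C3-C9 and N2-C1. C3-N5 drops to a single bond, and the triple bond C9-C1 is drawn double in the product. The product is a five-membered ring with two adjacent nitrogens.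

The forecaster argued that the trifluoroacetyl group would reduce the reactivity of N2. It expected N2-C1 to stay the longer of the two forming bonds at the transition state, with C3-C9 the shorter. The forecaster expected the acyl group and the fluorinated aryl ring to lower the frontier orbital gap. It reasoned that an alkyne would be a poorer partner than an activated alkene. The forecaster inferred a value for the barrier in electronic energy from these two points. The forecaster judged the ring formation to be substantially exothermic, and it concluded that the transition state should lie early.

What follows is electronic energy at ωB97M-V/def2-TZVP on geometries from B3LYP-D3(BJ)/def2-SVP in the gas phase, with each barrier counted from the separated molecules, wherever nothing else is named. Between the two sides of the step stands a reaction energy of -59.0 kcal/mol at ωB97M-V/def2-TZVP//B3LYP-D3(BJ)/def2-SVP in the gas phase, in electronic energy, between the separate, relaxed molecules of the two sides. How high is the saddle point between them? The barrier in electronic energy above the separated molecules in the gas phase, always with the saddle point and the minima on both sides as optimised at B3LYP-D3(BJ)/def2-SVP, comes to 7.0 kcal/mol at B3LYP-D3(BJ)/def2-SVP, 10.8 kcal/mol at M06-2X/6-311+G(d,p), 8.7 kcal/mol at PBE0-D3(BJ)/def2-TZVP, 11.7 kcal/mol at ωB97X-D/6-311+G(d,p) and 11.0 kcal/mol at ωB97M-V/def2-TZVP. The blind forecast of 16.0 kcal/mol for the barrier in electronic energy above the separated molecules at ωB97M-V/def2-TZVP//B3LYP-D3(BJ)/def2-SVP in the gas phase was 5.0 kcal/mol too high.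

Next comes the price of reaching that shape. The electronic distortion energy of partner B at B3LYP-D3(BJ)/def2-SVP in the gas phase, 10.5 kcal/mol, is smaller than that of partner A, 15.8 kcal/mol. Against those costs stands an electronic interaction energy of -19.3 kcal/mol between the two distorted partners at the transition state at B3LYP-D3(BJ)/def2-SVP in the gas phase.

The geometry of the saddle point is the next question. The optimised structure has C3-C9 measuring 2.18 Å at the transition state; the forecast of 2.20 Å for C3-C9 was 0.02 Å too long, which counts as a hit. At the nitrogen end of the new ring, the structure has N2-C1 measuring 2.25 Å; the forecast of 2.50 Å for N2-C1 was 0.25 Å too long. For scale, the calculation has C3-C9 measuring 1.52 Å at the product end of the path and N2-C1 measuring 1.40 Å.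

Bond orders are Wiberg bond orders in the IAO basis and charges are IAO charges, at B3LYP-D3(BJ)/def2-SVP. Charge is the first question here. Partner A has given up 0.04 e of charge at the transition state, and partner B has taken up 0.04 e of charge at the transition state. At the acylated nitrogen the calculation has -0.37 e on N2 at the reactant end of the path, beside -0.30 e on N2 at the transition state. The methylene carbon has -0.17 e on C3 at the reactant end of the path, beside -0.14 e on C3 at the transition state. The terminal alkyne carbon has -0.21 e on C1 at the reactant end of the path, beside -0.16 e on C1 at the transition state. The alkyne carbon bearing the ring has -0.04 e on C9 at the reactant end of the path, beside -0.07 e on C9 at the transition state.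

Now the bonds themselves. The saddle point carries a bond order of 1.41 for C3-N5 and a bond order of 2.46 for C9-C1. For the two new bonds, C3-C9 stands at 33% of its change in bond order, and N2-C1 stands at 25% of its change in bond order. How far has the whole step come by this point? On average the two forming bonds stand at 29% of their change in bond order. The blind forecast that the transition state would be early holds: the saddle point is early.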